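What could the forecaster see, and what not? It saw two drawn molecules, the list of bonds that change, and the question put to it; no energy and no distance from any calculation lay before it. To fix the names: partner A is `CC(C)[C:7]#[N+:9][O-:2]`, which bears O2, C7 and N9, and partner B is `C/[CH:6]=[CH:5]/C(F)(F)F`, which bears C5 and C6. Written with its labels, the reaction is `CC(C)[C:7]#[N+:9][O-:2].C/[CH:6]=[CH:5]/C(F)(F)F>>CC(C)[C:7]1=[N:9][O:2][C@H:6](C)[C@H:5]1C(F)(F)F`. The drawing tells this much. C7 carries an isopropyl group, C5 a trifluoromethyl group, C6 a methyl group. The new bonds are C7-C5 and O2-C6, and with them a ring of five atoms closes in the product, an isoxazoline.

From there the forecaster reasoned toward a barrier. It thought that the trifluoromethyl group would make the alkene a good taker of electrons from the dipole, and that this should ease the approach somewhat. It also expected a cost from having a substituent on each alkene carbon and the isopropyl group nearby. The forecaster concluded that the barrier should lie in the middle of the range usual for additions of this kind. On geometry, the forecaster argued that C5 should be the natural partner of C7, so the carbon-carbon contact was expected to be the tighter of the two. The carbon-oxygen contact was expected to stay longer. The forecaster judged that trading two pi bonds for two sigma bonds should release much energy, and it inferred that the transition state would therefore come early.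

What has to be known before any of this can be weighed? To begin with, whether the saddle point is a proper one and how the path is built. The optimised structure carries a single imaginary frequency of 393i cm-1, and the path has a single stage.

How long is the carbon-carbon contact there? The geometry has C7-C5 measuring 2.25 Å at the transition state, against C7-C5 measuring 1.52 Å at the product end of the path. The blind forecast of 2.20 Å for C7-C5 at the transition state came out 0.05 Å too short, which counts as a hit.

And the contact to oxygen? In the same structure one finds O2-C6 measuring 2.23 Å, against O2-C6 measuring 1.45 Å at the product end of the path. For this distance, the blind forecast of 2.42 Å for O2-C6 at the transition state came out 0.19 Å too long.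

Lengths alone do not say how much bonding there is, and a second measure is needed. A word on definitions: the bond orders are of Wiberg's kind, in the IAO basis and the charges are IAO charges, at B3LYP-D3(BJ)/def2-SVP. By that measure, the bond order of C7-C5 at the transition state, 0.29, and that of O2-C6, 0.25, are about the same. The old pi system can be asked too: the analysis returns a C5-C6 bond order of 1.58 at the transition state and a C7-N9 bond order of 2.13. How evenly do all the changes run? The answer is a synchronicity of 0.96 at the transition state. How much of the way has been covered? Here the two forming bonds have made 28% of their change in bond order on average at the transition state. As to where the saddle point sits on the path, the blind forecast that the transition state would be early holds: the transition state is early.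

Does charge pass between the partners? The population analysis leaves a net charge of 0.01 e on partner A at the transition state. For the frontier orbitals, the gap from the HOMO of partner B to the LUMO of partner A at B3LYP-D3(BJ)/def2-SVP, 8.4 eV, is larger than the gap from the HOMO of partner A to the LUMO of partner B at B3LYP-D3(BJ)/def2-SVP, 6.2 eV.

Now the energies, and the convention must come before them: barriers are counted from the separated molecules; unless something else is named they are given in electronic energy, in the gas phase, at ωB97M-V/def2-TZVP//B3LYP-D3(BJ)/def2-SVP. What does ring closure yield overall? The calculation finds a reaction energy in electronic energy between the separate, relaxed molecules of the two sides at ωB97M-V/def2-TZVP//B3LYP-D3(BJ)/def2-SVP in the gas phase that comes to -49.9 kcal/mol. How much does the height of the barrier depend on the method chosen? On one and the same geometry, the barrier in electronic energy above the separated molecules in the gas phase, always with the saddle point and the minima on both sides as optimised at B3LYP-D3(BJ)/def2-SVP, comes to 6.1 kcal/mol at B3LYP-D3(BJ)/def2-SVP, 12.8 kcal/mol at B3LYP/6-31G(d), 9.3 kcal/mol at M06-2X/6-31G(d), 14.7 kcal/mol at M06-2X/def2-TZVP and 11.4 kcal/mol at ωB97M-V/def2-TZVP. On that last value, the blind forecast of 11.5 kcal/mol for the barrier in electronic energy above the separated molecules at ωB97M-V/def2-TZVP//B3LYP-D3(BJ)/def2-SVP in the gas phase came out 0.1 kcal/mol too high, which counts as a hit.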